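`C[S@:5](=[O:2])[C@:3]1(c2cccnc2)CCC[CH2:9]1`

Start with the sulfur, class. S5 carries a methyl group, the oxygen O2 and the ring carbon C3. The carbon skeleton holds a five-membered ring. What else sits on C3? A pyridine ring, so C3 bears no hydrogen at all. And next door? C9 is the ring neighbour of C3, and it carries the hydrogen H9 that you need to watch. Here is the reaction as drawn: `C[S@:5](=[O:2])[C@:3]1(c2cccnc2)CCC[CH2:9]1>>C[S:5][OH:2].c1cncc([C:3]2=[CH:9]CCC2)c1`. Now compare the two sides. H9-O2 forms, H9-C9 breaks and C3-S5 breaks, S5-O2 drops to a single bond, and C9-C3 rises to a double bond. The sulfur leaves with its methyl group and its oxygen, and the five-membered ring stays behind as a cyclopentene that still carries the pyridine ring on C3.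

As drawn, from left to right, this step is a sulfoxide syn elimination.

How high is the saddle point between these two ends? And when you quote "the barrier", are you quoting one number or several? Let us fix the terms. Unless something else is named, barriers are counted from the reactant at its lowest located minimum and given in electronic energy, in the gas phase, at ωB97M-V/def2-TZVP//B3LYP-D3(BJ)/def2-SVP. On that footing, the step carries a 36.1 kcal/mol barrier at ωB97M-V/def2-TZVP//B3LYP-D3(BJ)/def2-SVP in the gas phase, in electronic energy, above the reactant at its lowest located minimum.

What happens if the structures stay as they are and only the energy method changes? One set of structures, the saddle point and the minima on both sides as optimised at B3LYP-D3(BJ)/def2-SVP, gives a barrier in electronic energy above the reactant at its lowest located minimum in the gas phase of 21.3 kcal/mol at B3LYP-D3(BJ)/def2-SVP, 34.8 kcal/mol at M06-2X/def2-TZVP, 30.2 kcal/mol at ωB97X-D/6-311+G(d,p) and 36.1 kcal/mol at ωB97M-V/def2-TZVP. How far does each of these move from the level that produced the geometries? Take the shifts one at a time. Set against B3LYP-D3(BJ)/def2-SVP, M06-2X/def2-TZVP//B3LYP-D3(BJ)/def2-SVP raises the barrier, counted from the reactant at its lowest located minimum, by 13.5 kcal/mol; both barriers are in electronic energy in the gas phase. Likewise, set against B3LYP-D3(BJ)/def2-SVP, ωB97X-D/6-311+G(d,p)//B3LYP-D3(BJ)/def2-SVP raises the barrier, counted from the reactant at its lowest located minimum, by 8.9 kcal/mol; both barriers are in electronic energy in the gas phase.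

And where does the step lead once you are over the saddle point? Look at the two ends of the path. The step closes with a reaction energy of 6.3 kcal/mol at ωB97M-V/def2-TZVP//B3LYP-D3(BJ)/def2-SVP in the gas phase, in electronic energy, between the minima at the two ends of the path. The path also carries a reaction energy of -3.1 kcal/mol at B3LYP-D3(BJ)/def2-SVP in the gas phase, in electronic energy, between the minima at the two ends of the path.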